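The question is this: for the step `[H]/N=[C:7](/[O:5][CH3:3])[N:6](C)N>>C[N:6](N)[CH3:3].N=[C:7]=[O:5]`, how far apart do the barriers lie at two levels of theory on one set of geometries, does this step go with its class, and what allowance applies to a next step of that class?

C3-N6 has to be made, and C3-O5 and N6-C7 have to be broken. The steps of one class all share one pattern of changing bonds between the same elements; in this step a carbon-nitrogen bond forms, a carbon-nitrogen bond breaks, a carbon-oxygen bond breaks and a carbon-oxygen single bond becomes a double bond; the members are steps that start from one molecule, taken from two public data sets and computed anew. In the steps of one class the same bonds change and the same ones share an atom; the members have at most 10 non-hydrogen atoms.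

The reactant `[H]/N=[C:7](/[O:5][CH3:3])[N:6](C)N` is a single molecule with no ring. C7 has three neighbours: O5, N6 and an unlabelled imine nitrogen, which is double-bonded to C7 and carries one hydrogen. O5 links C7 to the methyl carbon C3. N6 carries, beside C7, a methyl group and an amino group. The reacting atoms are C3, O5, C7 and N6, and at the saddle point they form a ring of four atoms. The step gives two products. In `C[N:6]([CH3:3])N`, a hydrazine, the new bond C3-N6 gives N6 its second methyl group. C7-O5 rises to a double bond, and C7 in `N=[C:7]=[O:5]`, isocyanic acid, bears two double bonds, one to O5 and one to the imine nitrogen.

The geometries come from B3LYP-D3(BJ)/def2-SVP; the barriers, electronic energies in the gas phase, count from the minimum at the reactant end of the path. The barrier of this step: 71.1 kcal/mol at B3LYP-D3(BJ)/def2-SVP; 72.7 kcal/mol at ωB97M-V/def2-TZVP; the move, +1.6 kcal/mol. The class's own record, 128 steps computed alike: a median move of +1.0 kcal/mol, eight of ten from -1.4 kcal/mol to +4.9 kcal/mol: this step lies inside that span. The class's median move, +1.0 kcal/mol, is smaller than the allowance, so it is the allowance that counts; the barrier at ωB97M-V/def2-TZVP of a next step computed alike is estimated by its barrier at B3LYP-D3(BJ)/def2-SVP with the class's median added, give or take 3.9 kcal/mol: the sum lay that near in eight of ten or more of the steps counted. This step's own barriers, 71.1 kcal/mol at B3LYP-D3(BJ)/def2-SVP and 72.7 kcal/mol at ωB97M-V/def2-TZVP, differ by 1.6 kcal/mol; the sum with the median, 72.1 kcal/mol, is 0.6 kcal/mol off, within the allowance. This step belongs to the 128 steps counted.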